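`c1(Cl)cc2c(nnc-2n([C:4](=[CH2:3])c2ccc(cc2)F)c1)-c1ccc(c(OC)c1)-n1cnc(C)c1.C[CH:5]C`

On C4 sit a fluorophenyl ring and a ring nitrogen of the fused, chlorinated heterocycle, C3 is the methylene end of the double bond, and C5 is the radical carbon with two methyl groups on it, as drawn here: `c1(Cl)cc2c(nnc-2n([C:4](=[CH2:3])c2ccc(cc2)F)c1)-c1ccc(c(OC)c1)-n1cnc(C)c1.C[CH:5]C>>n1nc2n(cc(Cl)cc-2c1-c1cc(OC)c(-n2cc(C)nc2)cc1)[C:4]([CH2:3][CH:5](C)C)c1ccc(cc1)F`. The change drawn is an attack of a carbon radical on the unsubstituted end of a vinyl arene. One new bond has to form, C3-C5, and nothing breaks as drawn. C3-C4 becomes single. The unpaired electron sits on C5 in the reactant and on C4 in the product.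

The forecaster reasoned that the radical at C4 would be benzylic and would get some help from the nitrogen lone pair. It expected a fairly nucleophilic isopropyl radical to get polar help from the electron-poor heterocycle. The forecaster assumed that the radical would rest on the large aromatic surface and would have to give up part of that contact, which should raise the barrier slightly. It judged that polar and benzylic help against this cost to arrive at a figure for the barrier. The forecaster reasoned that losing only the pi bond should give an early transition state and leave C3-C5 long there.

How far apart are the two carbons at the saddle point? The computed structure has a C3-C5 separation of 2.35 Å in the transition state, beside C3-C4 at 1.35 Å at the transition state. The forecast of 2.31 Å for C3-C5 came out 0.04 Å too short. For comparison, the computation gives C3-C4 of length 1.32 Å at the path's reactant end and C3-C4 at 1.49 Å at the path's product end, with a C3-C5 length of 1.54 Å at the product end of the path.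

How high is the climb? Gas-phase electronic energy is meant, measured from the complex of the two partners. The origin of both energies and geometries is a neural network potential, OrbMol v2. Here the calculation arrives at a barrier that comes to 4.4 kcal/mol. The blind forecast of 7.0 kcal/mol for the barrier ended up 2.6 kcal/mol too high. Next comes a reaction energy that comes to -30.2 kcal/mol between the path's two minima. Just one starting conformer and arrangement of the partners was followed. The potential stands in for ωB97M-V in def2-TZVPD.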